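`[BH3-:1][NH3+:3].COC[C:8](c1ccccc1F)=[O:2]`

The forecaster thought of H1 going over to C8 as a hydride on seeing `[BH3-:1][NH3+:3].COC[C:8](c1ccccc1F)=[O:2]>>[BH2:1][NH2:3].COC[C@H:8](c1ccccc1F)[OH:2]`, with H3 going over to O2 as a proton in the same pass. As drawn, from left to right, this step is a transfer of two hydrogens from an amine borane to a carbonyl group. Partner A is `[BH3-:1][NH3+:3]`, which bears B1, N3, H3 and H1, and partner B is `COC[C:8](=[O:2])c1ccccc1F`, which bears O2 and C8.

Read the drawing as any chemist would. In partner A, B1 and N3 are bonded to each other, H1 sits on B1 and H3 sits on N3. In partner B, O2 is double-bonded to C8, and C8 also carries a phenyl ring with an ortho fluorine and a methoxymethyl arm. Two bonds form, H3-O2 and H1-C8, and two break, H3-N3 and B1-H1. C8-O2 drops to a single bond, and the ketone becomes a secondary alcohol.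

The forecaster reasoned that B1-H1 should change ahead of H3-N3 because the hydrogen on boron would be the more loosely held, and that O2 would only then be basic enough to pull H3 across. It expected B1-H1 to be clearly stretched at the transition state, with H3-O2 still fairly long. The forecaster concluded that the transition state would be central once the four changing bonds were averaged. The forecaster judged both groups on C8 mildly electron withdrawing, which should make C8 somewhat more electrophilic. It reasoned that conjugation with the ring should resist the bending at C8. The forecaster expected a barrier enlarged in free energy by the freedom lost when two molecules combine.

Now to the calculation, starting with the saddle point itself. The structure found there has a single imaginary frequency of 803i cm-1. Look at what the atoms do in that mode. H1-C8 makes up 39% of the stretching of the four forming and breaking bonds in the imaginary mode, and H3-O2 makes up 27% of the stretching of the four forming and breaking bonds in the imaginary mode. On the donor side, H3-N3 makes up 18% of the stretching of the four forming and breaking bonds in the imaginary mode, and B1-H1 makes up 16% of the stretching of the four forming and breaking bonds in the imaginary mode.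

A chemist then asks how far each bond has stretched. At boron, the optimised structures give B1-H1 at 1.23 Å at the reactant end of the path and then B1-H1 at 1.38 Å at the transition state. The forecast of 1.40 Å for B1-H1 is 0.02 Å longer than the calculated value and counts as a hit. The path ends at oxygen with H3-O2 at 0.97 Å at the product end of the path, and the saddle point has H3-O2 at 1.35 Å at the transition state. For this bond, the forecast of 1.55 Å for H3-O2 is 0.20 Å longer than the calculated value. The bond that H3 leaves has H3-N3 at 1.03 Å at the reactant end of the path and then H3-N3 at 1.16 Å at the transition state. The new bond at carbon has H1-C8 at 1.39 Å on the way to H1-C8 at 1.11 Å at the product end of the path.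

Bond orders come next, and bond orders are Wiberg bond orders in the IAO basis and charges are IAO charges, at B3LYP-D3(BJ)/def2-SVP. Among the forming bonds, the bond order of H3-O2 at the transition state, 0.31, is smaller than that of H1-C8, 0.42. Among the breaking bonds, the bond order of H3-N3 at the transition state, 0.59, is larger than that of B1-H1, 0.50. The two bonds that stay in place have their own values: the calculation shows a C8-O2 bond order of 1.33 at the transition state and a B1-N3 bond order of 0.93.

How far has each bond come? H3-O2 has covered 33% of the way to its product bond order, and H3-N3 has covered 32% of the way to its product bond order. B1-H1 has covered 49% of the way to its product bond order, and H1-C8 has covered 46% of the way to its product bond order. At the transition state, H3-N3 is less advanced than B1-H1. The four forming and breaking bonds have made 40% of their change in bond order on average at the transition state. The blind forecast that the transition state would be central does not hold: this is an early transition state. Along the path the bonds change in one stage, and along the path H3-O2 and H3-N3 change together.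

Next comes the flow of charge between the two molecules. Partner A has given up 0.28 e of charge at the transition state, and partner B has taken up 0.28 e of charge at the transition state. Atom by atom, O2 carries a charge of -0.42 e on O2 at the reactant end of the path and then a charge of -0.55 e on O2 at the transition state. C8 carries a charge of 0.37 e on C8 at the reactant end of the path and then a charge of 0.28 e on C8 at the transition state. B1 carries a charge of -0.35 e on B1 at the reactant end of the path and then a charge of -0.16 e on B1 at the transition state. The orbitals of the separate partners put the HOMO of partner A at -7.4 eV at B3LYP-D3(BJ)/def2-SVP opposite the LUMO of partner B at -1.8 eV at B3LYP-D3(BJ)/def2-SVP. The gap from the HOMO of partner B to the LUMO of partner A at B3LYP-D3(BJ)/def2-SVP, 6.8 eV, is larger than the gap from the HOMO of partner A to the LUMO of partner B at B3LYP-D3(BJ)/def2-SVP, 5.5 eV.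

Energies enter here, and unless something else is named, an energy here is a free energy (low modes after Grimme, 1 atm) at B3LYP-D3(BJ)/def2-TZVP on geometries from B3LYP-D3(BJ)/def2-SVP in the gas phase, and a barrier is counted from the separated molecules. Bending both partners into shape has a price: the electronic distortion energy of partner B at B3LYP-D3(BJ)/def2-SVP in the gas phase, 18.3 kcal/mol, is smaller than that of partner A, 22.0 kcal/mol. The calculation also has an electronic interaction energy of -40.6 kcal/mol between the two distorted partners at the transition state at B3LYP-D3(BJ)/def2-SVP in the gas phase. Across the whole step there is a reaction energy in free energy (low modes after Grimme, 1 atm) between the separate, relaxed molecules of the two sides at B3LYP-D3(BJ)/def2-TZVP//B3LYP-D3(BJ)/def2-SVP in the gas phase that comes to -21.1 kcal/mol.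

How high is the climb? In the calculation, the barrier in free energy (low modes after Grimme, 1 atm) above the separated molecules in the gas phase, always with the saddle point and the minima on both sides as optimised at B3LYP-D3(BJ)/def2-SVP, comes to 11.5 kcal/mol at B3LYP-D3(BJ)/def2-SVP, 14.7 kcal/mol at B3LYP-D3(BJ)/6-31G(d), 15.2 kcal/mol at M06-2X/6-31G(d), 17.3 kcal/mol at ωB97X-D/def2-TZVP and 15.9 kcal/mol at B3LYP-D3(BJ)/def2-TZVP. The blind forecast of 26.0 kcal/mol for the barrier in free energy (low modes after Grimme, 1 atm) above the separated molecules at B3LYP-D3(BJ)/def2-TZVP//B3LYP-D3(BJ)/def2-SVP in the gas phase lies 10.1 kcal/mol over the calculated value.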